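`CN(C)[c:9]1nc[cH:4][n:7][n:3]1.FC(F)(F)C[C:5]#[CH:1]`

We have four bonds to settle on the board: C9-C1 and C4-C5 form, C9-N3 and N7-C4 break. Here is the reaction as drawn: `CN(C)[c:9]1nc[cH:4][n:7][n:3]1.FC(F)(F)C[C:5]#[CH:1]>>CN(C)[c:9]1nc[cH:4][c:5](CC(F)(F)F)[cH:1]1.[N:7]#[N:3]`. We start with the ring of `CN(C)[c:9]1nc[cH:4][n:7][n:3]1`, which has six atoms, three carbons and three nitrogens. C9 carries the dimethylamino group and is bonded to N3, N3 is bonded to N7, and N7 is bonded to C4. The third ring nitrogen is bonded to C9 and to the unlabelled ring carbon, and it stays in the ring. In `[CH:1]#[C:5]CC(F)(F)F`, C5 carries the methylene end with the trifluoromethyl group, and C1 is the terminal carbon of the triple bond, with its hydrogen. As drawn, C1 goes to C9 and C5 goes to C4. N3 and N7 leave the ring as `N#N`. What stays is `CN(C)[c:9]1[cH:1][c:5](CC(F)(F)F)[cH:4]cn1`, a ring of six atoms with one nitrogen, running C9, C1, C5, C4, the unlabelled carbon and that nitrogen.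

The step drawn here, read from left to right, is a Diels-Alder reaction of a triazine or pyridazine with an alkyne in which dinitrogen leaves in the same kinetic step. From the saddle point the path followed at this level leads down to the aromatic ring and dinitrogen and passes the bicyclic adduct's geometry without stopping at a minimum.

A word on our terms: what follows is electronic energy at B3LYP-D3(BJ)/def2-SVP in the gas phase, with each barrier counted from the complex of the two partners, wherever nothing else is named. For the bonds, the charges are IAO charges and the bond orders are of Wiberg's kind, in the IAO basis.

Where does the transition state lie along the path? 16% of the stretch of the path in which the bonds change lies before the transition state. And how far have the four bonds come at that saddle point? The four forming and breaking bonds have made 21% of their change in bond order at the transition state, on average: by that measure (under 40% early, over 60% late) it is early; where it lies on the way, in per cent of the stretch, is another measure.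

Let us put our eyes on C9 and C4, the two ring atoms that take on new partners. The point at 16% of the stretch of the path in which the bonds change has an electronic energy at B3LYP-D3(BJ)/def2-SVP in the gas phase of 33.7 kcal/mol above the complex of the two partners, with 2.23 Å for C9-C1 (bond order 0.30), 2.02 Å for C4-C5 (0.43), 1.40 Å for C9-N3 (1.14), 1.39 Å for N7-C4 (1.20). In the calculation the climb comes out as a barrier of 33.7 kcal/mol in electronic energy above the complex of the two partners at B3LYP-D3(BJ)/def2-SVP in the gas phase. Right beside it stands a barrier of 34.0 kcal/mol in electronic energy above the complex of the two partners at ωB97M-V/def2-TZVP//B3LYP-D3(BJ)/def2-SVP in the gas phase.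

Do the bonds change together or one after the other? Along the path C9-C1 changes before C9-N3. And what of the two bonds that break, C9-N3 and N7-C4? Along the path N7-C4 and C9-N3 change together. The path runs in two stages through a single transition state, with no minimum between them.

Now we turn to N3 and N7, and to the bonds C9-N3 and N7-C4 that tie them into the ring. The point at 75% of the stretch of the path in which the bonds change has an electronic energy at B3LYP-D3(BJ)/def2-SVP in the gas phase of 5.9 kcal/mol below the complex of the two partners, with 1.50 Å for C9-C1 (bond order 1.05), 1.48 Å for C4-C5 (1.08), 1.77 Å for C9-N3 (0.59), 1.73 Å for N7-C4 (0.64). At 75% of that stretch the path is not yet at its end: the energy there lies 83.0 kcal/mol above the minimum at the product end of the path. The calculation gives a reaction energy of -88.9 kcal/mol in electronic energy between the minima at the two ends of the path at B3LYP-D3(BJ)/def2-SVP in the gas phase.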